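Two new bonds have to be made in `C/[N:4]=[N+:6](\C)[N-:9]C(=O)C(F)(F)F.c1coc([C:2]#[CH:8])c1>>C[N:4]1[N:6](C)[N:9](C(=O)C(F)(F)F)[CH:8]=[C:2]1c1ccco1`: N4-C2 and N9-C8. Of the bonds already present, N4-N6 drops to a single bond and C2-C8 drops to a double bond. One reactant, `C/[N:4]=[N+:6](\C)[N-:9]C(=O)C(F)(F)F`, is an open chain of three nitrogen atoms, N4, N6 and N9, in which N4 and N6 are doubly bonded and N6 and N9 are singly bonded. N6 carries the formal positive charge and N9 the formal negative charge. The other reactant, `[CH:8]#[C:2]c1ccco1`, is a terminal alkyne: C2 and C8 are joined by a triple bond, C8 carries a hydrogen, and C2 is attached to a furan ring. That furan ring has five atoms, four carbons and one oxygen, and the alkyne stands on the carbon next to the oxygen. The step drawn here, read from left to right, is a 1,3-dipolar cycloaddition of an azimine to an alkyne.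

The two ends of the nitrogen chain add across the triple bond: N4 goes to C2, the carbon that bears the furan ring, and N9 goes to C8, the carbon that bears the hydrogen. N6, the middle nitrogen, gains no new bond as drawn. No atom or group is lost between the two sides. Each reacting atom bears one substituent: a methyl group on N4, a methyl group on N6, a trifluoroacetyl group on N9, the furan ring on C2 and the hydrogen on C8. The trifluoroacetyl group is bound to N9 through its carbonyl carbon, and its three fluorine atoms are attached to the neighbouring carbon. The furan oxygen stands two bonds away from C2.

The product, `C[N:4]1[C:2](c2ccco2)=[CH:8][N:9](C(=O)C(F)(F)F)[N:6]1C`, keeps all of these groups and is drawn without formal charges. It contains a new ring of five atoms, N4, N6, N9, C8 and C2, in which the three nitrogen atoms are joined in a row by single bonds and C2 and C8 are doubly bonded. At the saddle point the reacting atoms form a ring of five atoms. How far along its path does that saddle point lie, and where does this step stand among its like?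

How far a bond has come means the share that it has made of its change in Wiberg bond order between the path's two ends; energies are electronic, at B3LYP-D3(BJ)/def2-SVP, in the gas phase, counted from the complex of the two partners. This step's barrier is 16.0 kcal/mol and its reaction energy -55.6 kcal/mol. At the saddle point N4-C2 measures 2.26 Å (bond order 0.28) and N9-C8 measures 2.05 Å (bond order 0.36). On the mean the two forming bonds have come 31% of their way at the saddle point; the 158 steps of its class computed alike show a median of 30%, eight of ten between 28% and 32%: this step lies at the upper edge of that span, within a point of its end. Cut in two at their median reaction energy, -51.5 kcal/mol, these steps stand so: the more downhill half has its saddle points at a median of 29%, the other half at 30%: within a point of each other: in this class the two halves do not part; this step is of the more downhill half. Three classes, computed alike and ordered by their median reaction energies, each with that median and, behind it, the median of how far the bonds have come at its saddle points: this step's own class, 158 steps: -51.5 kcal/mol, 30%; 66 steps of the kind a transfer of two hydrogens from formic acid to a carbonyl group, drawn as one step: -17.7 kcal/mol, 42%; 46 steps of the kind a 1,3-shift of a silyl group from nitrogen to oxygen: +9.2 kcal/mol, 51%. On a next step of this step's class allow for 2 points to either side of the class's median: eight of ten or more of its steps lie within that.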